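Look at the two structures with me, and begin where the forecaster began. The forecaster thought at once of an ethyl group that would hop from one carbon to its neighbour. Here is the reactant, `C=[C:6]=[C:5]([C-:3]=[NH2+:7])[CH2:4]C`, and here is the product, `C=[C:6]([C:5]#[C:3][NH2:7])[CH2:4]C`. What can you read off the drawings? The methylene carbon C4 of the ethyl group sits on C5 in the reactant and on C6 in the product. The bond C4-C5 breaks and the bond C4-C6 forms, while C5-C6 and N7-C3 drop from double to single bonds and C5-C3 becomes a triple bond. In the reactant C3 is drawn with a negative formal charge and N7 with a positive one; in the product neither atom is drawn with a charge, and N7 is a plain amino nitrogen.

How did the reasoning go on from there? The forecaster pictured C4 sliding across from C5 to C6 in a bridged arrangement of three centres. It reasoned that the loss of the separated charges and the new triple bond should make the step strongly downhill. From that pull the forecaster inferred that the transition state should come early. The old bond to C4 was expected to be only somewhat stretched, and the new one was expected to be still long. On the barrier the forecaster argued in two directions. It thought that a migrating alkyl carbon should move less readily than a hydrogen would. It also thought that the driving force and a push from the negative carbon C3 should keep the cost of the shift moderate.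

Now to the optimised saddle point, and you may start with its shape. The three atoms C4, C5 and C6 form a ring there. How long is the bond that is being made? The optimised structure has a C4-C6 distance of 1.95 Å at the transition state. On this length, the forecast of 2.05 Å for C4-C6 is 0.10 Å longer than the calculated value and counts as a hit. And the bond that is being given up? For it the saddle point shows a C4-C5 distance of 1.80 Å. The forecast of 1.80 Å for C4-C5 is exactly the calculated value and counts as a hit.

Distances tell you where the atoms are; for how much bonding is left you need another quantity. A word on terms: by bond order is meant the Wiberg bond order in the IAO basis, by charge the IAO charge, at B3LYP-D3(BJ)/def2-SVP. The migrating carbon keeps a bond order of 0.52 for C4-C5 at the transition state and has built up a bond order of 0.43 for C4-C6. Set against the whole change of each bond, C4-C5 stands at 47% of its change in bond order, and C4-C6 stands at 43% of its change in bond order. For the pair, the two forming and breaking bonds have made 45% of their change in bond order on average. The bonds outside the ring take part as well: the analysis gives a bond order of 1.58 for C5-C3 and a bond order of 1.44 for N7-C3. Where along the path does that place the saddle point? The blind forecast that the transition state would be early does not hold: the saddle point is central.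

What remains is the height of the climb. You need the convention before the number: unless something else is named, an energy here is an electronic energy at M06-2X/def2-TZVP on geometries from B3LYP-D3(BJ)/def2-SVP in the gas phase, and a barrier is counted from the minimum at the reactant end of the path. The end points are linked by a reaction energy of -30.0 kcal/mol in electronic energy between the minima at the two ends of the path at M06-2X/def2-TZVP//B3LYP-D3(BJ)/def2-SVP in the gas phase. How high is the pass between them? The calculation finds a 46.6 kcal/mol barrier in electronic energy above the minimum at the reactant end of the path at M06-2X/def2-TZVP//B3LYP-D3(BJ)/def2-SVP in the gas phase. As for the height, the blind forecast of 14.0 kcal/mol for the barrier in electronic energy above the minimum at the reactant end of the path at M06-2X/def2-TZVP//B3LYP-D3(BJ)/def2-SVP in the gas phase lies 32.6 kcal/mol under the calculated value.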